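We start at the board with `O[C:10](O)=[O:8]` and `[H]/N=[CH:1]\[CH:5]=N/[H]`, the two molecules that go into the first reaction. Beside them we write `N[c:4]1[n:7][n:9][nH][c:11]1O`, the one molecule that goes into the second reaction.

Take the left of the board. Carbonic acid is one carbon, C10, with a double bond to O8 and two hydroxyl groups. Its partner is a chain of two carbons, C1 and C5, joined by a single bond. Each of these carbons carries one hydrogen and a double bond to a nitrogen, and each of these nitrogens carries one hydrogen. That gives an imine group at both ends, and we call the molecule the diimine.

Written out with its arrow, the pair becomes `O[C:10](O)=[O:8].[H]/N=[CH:1]\[CH:5]=N/[H]>>[H]/N=[CH:1]\[O:8][C:10](O)(O)/[CH:5]=N\[H]`. Let us walk along the product from one end. We meet an imine nitrogen, then C1, then O8, then C10, then C5, then the other imine nitrogen. C1 and C5, neighbours in the diimine, now stand apart, with O8 and C10 between them. Bond by bond: C10-C5 forms, O8-C1 forms, C5-C1 breaks, and C10-O8 drops to a single bond. The reacting atoms C1, C5, C10 and O8 make a ring of four atoms at the transition state.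

C1 keeps its hydrogen and its imine nitrogen, and its remaining neighbour changes from C5 to O8. C5 keeps its hydrogen and its imine nitrogen too, and its remaining neighbour changes from C1 to C10. C10 now holds four single bonds: to O8, to C5 and to its two hydroxyl oxygens. Both hydroxyl groups and both imine groups come through untouched. Every atom of the two starting molecules is still there in the product. The reactants held three double bonds between them, and the product has two. Where a carbon-carbon link ran down the middle of the diimine, an oxygen bridge now stands next to a carbon bearing two hydroxyl groups. The product is an open chain, and neither starting molecule holds a ring.

Now the right of the board. The triazole is a ring of five atoms: C4, N7, N9, an unlabelled nitrogen carrying a hydrogen, and C11, which is bonded back to C4. That makes two carbons and a row of three nitrogens. C4 bears an amino group and C11 bears a hydroxyl group.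

Written out with its arrow, the triazole step is `N[c:4]1[n:7][n:9][nH][c:11]1O>>N[C:4]1=[N:7][N:9]2N[C:11]21O`. C11-N9 forms, a new bond straight across the ring. All five ring atoms keep their neighbours, so the one ring becomes two rings that share the C11-N9 edge. One of these rings has three atoms: C11, N9 and the nitrogen with the hydrogen. The other has four atoms: C4, N7, N9 and C11. C4-N7 rises to a double bond, and C11-C4 and N9-N7 drop to single bonds. N9 ends with three single bonds, all to ring neighbours. C11 ends with four single bonds: to C4, to N9, to the nitrogen with the hydrogen and to the hydroxyl oxygen. The amino group, the hydroxyl group and the nitrogen-hydrogen bond of the ring all come through untouched. The product is an isomer of the triazole, with one double bond left in its drawing.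

Now we read the two drawings side by side. In each, a single product comes out. In each, one carbon ends with four single bonds and at least one hydroxyl group. There the likeness in the drawings runs out, and the differences are many. One product is an open chain, the other a pair of rings sharing an edge. One drawing loses its carbon-carbon link outright, while the other keeps its carbon-carbon link as a single bond. One drawing takes an oxygen into the backbone, while the other leaves its oxygen on a hydroxyl group at the edge of the ring system.

Reading the starting side of each drawing, the first reaction starts from two molecules, the second reaction from one; in neither is a hydrogen among the atoms whose bonds form or break.

All barriers here stand at ωB97M-V/def2-TZVP on geometries from B3LYP-D3(BJ)/def2-SVP in the gas phase; the first reaction's barriers are counted from the separated molecules, the second's from the minimum at the reactant end of the path. A frequency calculation at B3LYP-D3(BJ)/def2-SVP gives the zero-point and thermal terms; the temperature is 298.15 K.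

The first reaction's barrier in kcal/mol: electronic energy 88.5; with zero-point energy 86.5; enthalpy 86.3; free energy (harmonic, 1 atm) 97.7; free energy (low modes after Grimme, 1 M) 96.1.

The barrier of the second reaction, kind by kind, in kcal/mol: 94.1 (electronic energy), 90.7 (with zero-point energy), 91.0 (enthalpy), 90.4 (free energy, harmonic, 1 atm), 90.4 (free energy, low modes after Grimme, 1 M).

At 298.15 K a move of the standard state from 1 atm to 1 M takes 1.9 kcal/mol (RT ln 24.46) off a free-energy barrier where two molecules become one saddle point, as in the first reaction; where one species goes in, as in the second reaction, it changes nothing. Apart from the standard state, the last step moves the first reaction's barrier by +0.3 and the second's by 0.0 kcal/mol: the low modes' treatment after Grimme.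

With carbonic acid and the diimine on the left of the board and the triazole on the right, adding zero-point energy moves the second reaction's barrier by -3.4 and the first reaction's by -2.0 kcal/mol: the second reaction's step is the lower by 1.4 kcal/mol.

For the chain that takes up carbonic acid and the ring that is bridged across itself, in electronic energy the second reaction's barrier is the higher by 5.6 kcal/mol; in free energy (low modes after Grimme, 1 M) the first reaction's is, by 5.7 kcal/mol: the order has turned round.

One drawing has carbonic acid and the diimine merging into a single chain, and the other has a five-membered ring becoming a three-membered and a four-membered ring.

Zero-point energy gives +1.4, the step to enthalpy -0.5, the step to free energy +12.0 and the last step -1.6 kcal/mol to the first reaction's barrier less the second's: in sum +11.3 kcal/mol, from -5.6 kcal/mol in electronic energy to +5.7 kcal/mol in free energy (low modes after Grimme, 1 M); a plus raises the first reaction's barrier against the second's.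

The largest of the four parts is that of the step to free energy; what the step to free energy gives, the last step takes back in part.

The diimine and carbonic acid end as one product, the triazole goes in as one molecule and comes out as one, and between the two of them going from enthalpy to free energy (harmonic, 1 atm) moves the first reaction's barrier by +11.4 and the second reaction's by -0.6 kcal/mol: the first reaction's step is the higher by 12.0 kcal/mol.

Carbonic acid and the diimine are one structure at their saddle point, with C10-C5 and O8-C1 forming. The first reaction: translation +10.7, rotation +4.8, vibrations -4.1 kcal/mol: together the step of +11.4 kcal/mol from enthalpy to free energy (harmonic, 1 atm).

The triazole is one molecule going in and one structure at its saddle point, with C11-N9 forming across the ring. The second reaction: translation 0.0, rotation 0.0, vibrations -0.6 kcal/mol: together the step of -0.6 kcal/mol from enthalpy to free energy (harmonic, 1 atm).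

Side by side, with two molecules meeting on the left of the board and one molecule on the right, of the two steps from enthalpy to free energy, the motion of whole molecules (translation and rotation) gives +15.5 in the first reaction and 0.0 kcal/mol in the second reaction: in the first reaction the vibrations give back a part of what the lost motion costs.

For our pair, carbonic acid and the diimine on one side and the triazole on the other, the step from enthalpy to free energy is the higher for the reaction from two molecules, as in 100 of 100 pairs of this kind.

Where two molecules must meet, the saddle point has less freedom of motion than the separate molecules; the entropy lost, times the temperature, adds to the free-energy barrier.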